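`O=C1CC[N+:4](=[CH2:8])[N-:7]1.C[C:1]#[C:9]CO`

Across six partners that differ in the group on C9, which quantity changes along with the barrier of this ring closure?

The bonds at issue are C8-C9 and N7-C1 in `O=C1CC[N+:4](=[CH2:8])[N-:7]1.C[C:1]#[C:9]CO>>C[C:1]1=[C:9](CO)[CH2:8][N:4]2CCC(=O)[N:7]21`, the hydroxymethyl member. C8-C9 forms between the methylene end C8 and the triple-bond carbon C9. N7-C1 forms between the negatively charged nitrogen N7 and the other triple-bond carbon, C1. As drawn, no bond breaks outright: C8-N4 drops to a single bond, and C9-C1 goes from a triple to a double bond.

The molecule `[CH2:8]=[N+:4]1CCC(=O)[N-:7]1` is drawn with one five-membered ring, and all six members share it. N4 bears the positive formal charge, and N7, which is bonded to the carbonyl carbon, bears the negative one. C8 is the methylene end on N4. The drawn product `CC1=C(CO)CN2CCC(=O)N12` has two five-membered rings that share a nitrogen-nitrogen bond, and every other member gives the same skeleton.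

The members differ in the second partner, which is `C[C:1]#[C:9]CO` in the hydroxymethyl member. The methoxy member uses `C[C:1]#[C:9]OC`, the ethyl member `C[C:1]#[C:9]CC` and the methylthio member `C[C:1]#[C:9]SC`. The bromo member uses `C[C:1]#[C:9]Br`, and the trifluoromethyl member `C[C:1]#[C:9]C(F)(F)F`. In every member C1 bears a methyl group and C9 bears the group that varies. The varied group is thus attached directly to an atom that takes a new bond, and C1, the atom that takes N7, is the neighbour of C9. Sorted by the atom bound to C9, the hydroxymethyl, ethyl and trifluoromethyl groups attach through carbon. The other three attach through three different atoms: oxygen in the methoxy member, sulfur in the methylthio member and bromine in the bromo member.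

Two things are open. How high is the barrier for each group, and which other quantity goes along with it? For the energies that come next, the level is ωB97M-V/def2-TZVP//B3LYP-D3(BJ)/def2-SVP in the gas phase, the energies are given in electronic energy and a barrier is counted from the separated molecules, unless something else is named. The six members line up in rising order of the barrier in electronic energy above the separated molecules at ωB97M-V/def2-TZVP//B3LYP-D3(BJ)/def2-SVP in the gas phase: the trifluoromethyl member, 4.3 kcal/mol; the methylthio member, 7.4 kcal/mol; the bromo member, 8.6 kcal/mol, and the hydroxymethyl member, 8.6 kcal/mol, and the methoxy member, 9.3 kcal/mol, about the same; the ethyl member, 10.9 kcal/mol. Between them lies a range of 6.6 kcal/mol between the lowest and the highest value of the barrier in electronic energy above the separated molecules at ωB97M-V/def2-TZVP//B3LYP-D3(BJ)/def2-SVP in the gas phase in the series.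

Now the reaction energies. In the calculation the members stand in rising order of the reaction energy in electronic energy between the separate, relaxed molecules of the two sides at ωB97M-V/def2-TZVP//B3LYP-D3(BJ)/def2-SVP in the gas phase: the bromo member, -64.7 kcal/mol, and the methoxy member, -64.7 kcal/mol, and the trifluoromethyl member, -64.0 kcal/mol, about the same; the hydroxymethyl member, -60.4 kcal/mol, and the methylthio member, -60.4 kcal/mol, about the same; the ethyl member, -58.1 kcal/mol. Does the reaction energy go along with the barrier here?

Among the six members, in seven of the nine pairs that differ in both, the lower barrier in electronic energy above the separated molecules at ωB97M-V/def2-TZVP//B3LYP-D3(BJ)/def2-SVP in the gas phase goes with the lower reaction energy between the separate, relaxed molecules of the two sides, in the other two with the higher; in three further pairs the barrier differs though the reaction energy does not.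

Next comes the transition state itself. For the quantities taken from that structure, by bond order is meant the Wiberg bond order in the IAO basis, by charge the IAO charge, at B3LYP-D3(BJ)/def2-SVP. How far have the two new bonds come? The transition state is early in all six members. On average the two forming bonds stand at 29% of their change in bond order at the transition state of the hydroxymethyl member, and on average the two forming bonds stand at 25% of their change in bond order at the transition state of the bromo member.

What are the distances across the two new bonds? The carbon-carbon contact gives in rising order of the length of C8-C9 at the transition state: the hydroxymethyl member, 2.11 Å, and the methoxy member, 2.12 Å, and the ethyl member, 2.13 Å, about the same; the trifluoromethyl member, 2.17 Å, and the bromo member, 2.18 Å, and the methylthio member, 2.18 Å, about the same. The carbon-nitrogen contact gives in rising order of the length of N7-C1 at the transition state: the methylthio member, 2.34 Å, and the trifluoromethyl member, 2.35 Å, about the same; the hydroxymethyl member, 2.39 Å, and the ethyl member, 2.40 Å, about the same; the bromo member, 2.44 Å; the methoxy member, 2.50 Å. How evenly do the two bonds change? The optimised structures stand in rising order of the synchronicity at the transition state: the methoxy member, 0.69, and the hydroxymethyl member, 0.71, and the bromo member, 0.72, and the ethyl member, 0.72, about the same; the methylthio member, 0.78, and the trifluoromethyl member, 0.78, about the same.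

The varied group sits on C9. The next quantity is the charge on that atom. The members run in rising order of the charge on C9 at the transition state: the methylthio member, -0.27 e; the bromo member, -0.24 e; the trifluoromethyl member, -0.19 e; the hydroxymethyl member, -0.14 e; the ethyl member, -0.11 e; the methoxy member, 0.07 e. Does the charge on C9 go along with the barrier here?

Among the six members, in nine of the twelve pairs that differ in both, the lower barrier in electronic energy above the separated molecules at ωB97M-V/def2-TZVP//B3LYP-D3(BJ)/def2-SVP in the gas phase goes with the more negative charge on C9 at the transition state, in the other three with the more positive.

The neighbour of C9 in the triple bond is C1, and this atom comes next. At C1 the calculation places a charge of 0.02 e on C1 at the transition state of the hydroxymethyl member, a charge of -0.09 e on C1 at the transition state of the methoxy member and a charge of 0.00 e on C1 at the transition state of the ethyl member. The remaining three members have a charge of -0.01 e on C1 at the transition state of the methylthio member, a charge of 0.01 e on C1 at the transition state of the bromo member and a charge of 0.07 e on C1 at the transition state of the trifluoromethyl member. Does the charge on C1 go along with the barrier here?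

Among the six members, in six of the eight pairs that differ in both, the lower barrier in electronic energy above the separated molecules at ωB97M-V/def2-TZVP//B3LYP-D3(BJ)/def2-SVP in the gas phase goes with the more positive charge on C1 at the transition state, in the other two with the more negative; in four further pairs the barrier differs though that charge does not.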